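`CC(=O)c1cccc(-[c:1]2[n:7][s:3][c:5](=O)[o:6]2)c1>>CC(=O)c1cccc([C:1]#[N+:7][S-:3])c1.O=[C:5]=[O:6]`

`CC(C)c1cccc(-[c:1]2[n:7][s:3][c:5](=O)[o:6]2)c1>>CC(C)c1cccc([C:1]#[N+:7][S-:3])c1.O=[C:5]=[O:6]`

The two reactions drawn here belong to one class: read from left to right, each is a loss of carbon dioxide from a 1,3,4-oxathiazol-2-one to a nitrile sulfide.

One group separates the two structures: the acetyl member carries an acetyl group on its benzene ring where the isopropyl member carries an isopropyl group. Everything else in the two reactants is drawn alike. Each reactant is a benzene ring with two substituents in a meta relationship: the changed group and a five-membered heterocycle. The heterocycle runs C1, N7, S3, C5, O6 and back to C1, with the benzene ring attached at C1 and a carbonyl oxygen on C5. In both members two ring bonds break, C1-O6 and S3-C5, and these two breaks take the heterocycle apart into two fragments. Neither reaction forms a bond between atoms that are unconnected in the reactant. C5-O6 rises to a double bond, and C5 keeps its carbonyl oxygen, which gives carbon dioxide as one product. The other fragment keeps the sequence C1, N7, S3 on the benzene ring: it is drawn with a triple bond C1-N7, a positive formal charge on N7 and a negative formal charge on S3. This nitrile sulfide is the other product, and it retains the changed group. That group stands on neither a reacting atom nor a neighbour of one: it sits on a benzene carbon one ring carbon away from the carbon that bears C1.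

No structure is optimised anew in the solvent model: the geometries are the gas-phase ones; every barrier below is an electronic energy at B3LYP-D3(BJ)/def2-SVP; no lower barrier is named where the two lie within 1.0 kcal/mol; a barrier means, for both members, the height above the reactant at its lowest located minimum.

For the acetyl member the barrier in the gas phase is 34.7 kcal/mol, for the isopropyl member it is 33.4 kcal/mol: the two lie 1.3 kcal/mol apart, and the isopropyl member has the lower barrier.

The acetyl member's barrier stands at 34.0 kcal/mol and the isopropyl member's at 32.8 kcal/mol in a conductor-like polarizable continuum model of toluene: the isopropyl member has the lower barrier, by 1.2 kcal/mol.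

The change from the gas phase to the conductor-like model of toluene moves the acetyl member's barrier by -0.7 kcal/mol and the isopropyl member's by -0.6 kcal/mol; the gap between the two, counted as the isopropyl member's barrier less the acetyl member's, changes from -1.3 kcal/mol to -1.2 kcal/mol, by 0.1 kcal/mol.

Taking the counted pairs of the class together, 189 pairs of 157 reactions, 0.5 kcal/mol is the median size of a barrier's move and 0.3 kcal/mol that of a gap's; eight of ten gaps move by 0.6 kcal/mol or less; the order that is called in the gas phase, in 73 pairs, stands in the conductor-like model of toluene in 63, is turned round in none and is too close to call in 10; this pair is one of those counted.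

Turning to a further pair of the class, the gap in the gas phase stands for the gap in the conductor-like model of toluene, give or take 0.6 kcal/mol in eight cases of ten; the barriers themselves move somewhat further: 0.5 kcal/mol in the median against 0.3 kcal/mol, less than twice as far; these numbers leave aside how near the continuum model comes to the truth.

For this pair the gap's move is 0.1 kcal/mol: within the 0.6 kcal/mol that covers eight cases of ten; and the order stands: the lower barrier is the isopropyl member's in the gas phase and in the conductor-like model of toluene.

How often such an estimate holds was counted on some computed cases of the class; for further cases it may hold less often.

Outside that comparison, on the same geometries, the more reliable ωB97M-V/def2-TZVP gives gas-phase barriers of 42.3 kcal/mol for the acetyl member and 40.8 kcal/mol for the isopropyl member.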